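Let us put on the board what the forecaster could see, and what it could not. It had the two drawn structures, `c1cncc(/[CH:9]=[CH:1]/[O:2][CH2:5][CH:8]=[CH2:6])c1` going to `c1cncc([C@@H:9]([CH2:6][CH:8]=[CH2:5])[CH:1]=[O:2])c1`, the list of bonds that change, and the information that the reacting atoms form a ring of six atoms in a boat shape at the saddle point. It had no energy, no length and no bond order from any calculation.

We can read the drawing ourselves. O2 links the vinyl carbon C1 to the allyl methylene C5. C9 carries the pyridine ring and is doubly bonded to C1. At the other end of the allyl unit stands the terminal methylene C6. O2-C5 breaks. C9-C6 forms. C1-O2 rises to a double bond, which gives the aldehyde, and C5-C8 rises to a double bond as well. C9-C1 drops to a single bond, and C8-C6 drops to a single bond. C9 ends up as a stereocentre bearing the pyridine ring, the aldehyde group and the new allyl chain.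

Now the reasoning from those structures alone. The forecaster reasoned that the boat shape should cost extra energy over a chair. It thought that the pyridine ring conjugated with the enol ether would stabilise the reactant, and that the same ring would stabilise whatever partial radical or charge character builds at C9 on the way. The forecaster judged that these two effects should largely cancel, so that the barrier would be that of an unsubstituted allyl vinyl ether plus the boat penalty. For the geometry, the forecaster expected a long forming bond in a boat, and it thought the ring on C9 would lengthen it further. The breaking carbon-oxygen bond was expected to be stretched from its ordinary single-bond length. The forecaster argued that making a strong carbonyl group should release energy, so that the transition state should not be late. With both bonds pictured as partly changed, the forecaster concluded that the transition state would be central.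

We turn to the optimised saddle point, which has a single imaginary frequency of 367i cm-1. The new carbon-carbon contact comes out as C9-C6 measuring 2.46 Å at the transition state, against C9-C6 measuring 1.54 Å at the product end of the path. The blind forecast of 2.30 Å for C9-C6 at the transition state came out 0.16 Å too short. On the ether side we find O2-C5 measuring 2.02 Å, to be set beside O2-C5 measuring 1.42 Å at the reactant end of the path. For this distance, the blind forecast of 1.95 Å for O2-C5 at the transition state came out 0.07 Å too short, which counts as a hit.

How far have the two bonds come by then? A word on bookkeeping: the charges are IAO charges and the bond orders are of Wiberg's kind, in the IAO basis, at B3LYP-D3(BJ)/def2-SVP. The saddle point shows a bond order of 0.25 for C9-C6 at the transition state and a bond order of 0.35 for O2-C5. In terms of progress, C9-C6 has made 26% of its change in bond order, while O2-C5 has made 63% of its change in bond order. On average the two forming and breaking bonds stand at 44% of their change in bond order. As to where on the path the saddle point stands, the blind forecast that the transition state would be central holds: this is a central transition state.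

The four bonds of the ring that only change their order can be read in the same way. We get a bond order of 1.47 for C1-O2 at the transition state and a bond order of 1.42 for C9-C1 on the enol ether side. On the allyl side there is a bond order of 1.42 for C5-C8 and a bond order of 1.55 for C8-C6.

What remains is the energy, and for that we need a convention: unless something else is named, an energy here is an electronic energy at ωB97M-V/def2-TZVP on geometries from B3LYP-D3(BJ)/def2-SVP in the gas phase, and a barrier is counted from the reactant at its lowest located minimum. For the whole step the calculation gives a -15.7 kcal/mol reaction energy in electronic energy between the separate, relaxed molecules of the two sides at ωB97M-V/def2-TZVP//B3LYP-D3(BJ)/def2-SVP in the gas phase. The height of the climb depends on the method we ask: with the saddle point and the minima on both sides kept as optimised at B3LYP-D3(BJ)/def2-SVP, the barrier in electronic energy above the reactant at its lowest located minimum in the gas phase comes to 30.3 kcal/mol at B3LYP-D3(BJ)/def2-SVP, 34.0 kcal/mol at PBE0-D3(BJ)/def2-SVP, 32.3 kcal/mol at PBE0-D3(BJ)/def2-TZVP, 34.8 kcal/mol at ωB97X-D/6-311+G(d,p) and 36.5 kcal/mol at ωB97M-V/def2-TZVP. Against the last of these values, the blind forecast of 33.0 kcal/mol for the barrier in electronic energy above the reactant at its lowest located minimum at ωB97M-V/def2-TZVP//B3LYP-D3(BJ)/def2-SVP in the gas phase came out 3.5 kcal/mol too low.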